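We begin with what the forecaster can see: the structures, the bonds that change, the level of theory, the medium and the question asked. What it cannot see is any number from the calculation. On the board we write `C/[N+:6]([CH2-:5])=[CH:4]/[C:1](C)=[O:2].C[C:3]#[C:7]C(F)F>>C[N:6]1[CH2:5][C:7](C(F)F)=[C:3](C)[C@H:4]1[C:1](C)=[O:2]`. The step drawn here, read from left to right, is a 1,3-dipolar cycloaddition of an azomethine ylide to an alkyne. Partner A is `[CH2-:5]/[N+:6](C)=[CH:4]\[C:1](C)=[O:2]`, which bears C1, O2, C4, C5 and N6, and partner B is `C[C:3]#[C:7]C(F)F`, which bears C3 and C7.

Let us read the drawing. Partner A has the acetyl group on C4, which is joined by a double bond to N6 as drawn, and N6 also carries C5, the methylene end, and a methyl group. Partner B has the triple bond C3-C7, with a methyl group on C3 and the difluoromethyl group on C7. Two bonds form, C4-C3 and C5-C7. The drawn product holds a five-membered ring.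

The forecaster reasoned that C5 should be the nucleophilic end of partner A. It thought that C4 should trail because the acetyl group would stabilize it. The forecaster argued that the difluoromethyl group should draw electrons from C7 and that the methyl group should push electrons toward C3. From this pairing one would expect a tight C5-C7 contact at the transition state and a much longer C4-C3 distance. The forecaster thought that the ylide should be reactive and that the alkyne should be a moderate partner, one that would have to bend on the way. It reasoned from this toward one figure for the barrier above the complex. The forecaster pictured both forming bonds as still long at the transition state and the alkyne as only partly bent, and it concluded that the transition state would be early.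

Now the calculation takes over. For the energies that follow, the level is ωB97M-V/def2-TZVP//B3LYP-D3(BJ)/def2-SVP in the gas phase, the energies are given in electronic energy and a barrier is counted from the complex of the two partners, unless something else is named. Over the whole step the calculation finds a reaction energy of -61.2 kcal/mol in electronic energy between the minima at the two ends of the path at ωB97M-V/def2-TZVP//B3LYP-D3(BJ)/def2-SVP in the gas phase. How high is the pass between the two ends? The computed climb is a 12.5 kcal/mol barrier in electronic energy above the complex of the two partners at ωB97M-V/def2-TZVP//B3LYP-D3(BJ)/def2-SVP in the gas phase. The blind forecast of 14.0 kcal/mol for the barrier in electronic energy above the complex of the two partners at ωB97M-V/def2-TZVP//B3LYP-D3(BJ)/def2-SVP in the gas phase came out 1.5 kcal/mol too high, which counts as a hit.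

We go on to the geometry of that saddle point. The optimised structure has C5-C7 measuring 2.29 Å at the transition state. The forecast of 2.20 Å for C5-C7 came out 0.09 Å too short, which counts as a hit. The other forming bond is C4-C3 measuring 2.56 Å. The forecast of 2.45 Å for C4-C3 came out 0.11 Å too short, which counts as a hit. For scale we write beside them C5-C7 measuring 1.51 Å at the product end of the path and C4-C3 measuring 1.52 Å.

The frontier orbitals come next. Partner A offers the HOMO of partner A at -5.2 eV at B3LYP-D3(BJ)/def2-SVP and the LUMO of partner A at -1.3 eV at B3LYP-D3(BJ)/def2-SVP. Partner B offers the HOMO of partner B at -7.8 eV at B3LYP-D3(BJ)/def2-SVP and the LUMO of partner B at 0.2 eV at B3LYP-D3(BJ)/def2-SVP. The gap from the HOMO of partner A to the LUMO of partner B at B3LYP-D3(BJ)/def2-SVP, 5.4 eV, is smaller than the gap from the HOMO of partner B to the LUMO of partner A at B3LYP-D3(BJ)/def2-SVP, 6.6 eV.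

We need one convention for charges and bonds: by bond order is meant the Wiberg bond order in the IAO basis, by charge the IAO charge, at B3LYP-D3(BJ)/def2-SVP. How much charge crosses between the partners? Partner A has given up 0.11 e of charge at the transition state, and partner B has taken up 0.11 e of charge at the transition state. Along the path the bonds change in one stage. How far have the two forming bonds come at the saddle point? The structure has C5-C7 with a bond order of 0.27 at the transition state and C4-C3 with a bond order of 0.19. Around them we note C3-C7 with a bond order of 2.49, C5-N6 with a bond order of 1.40 and C1-O2 with a bond order of 1.68. In terms of progress, C5-C7 has made 26% of its change in bond order, and C4-C3 has made 19% of its change in bond order. On average the two forming bonds stand at 22% of their change in bond order. The blind forecast that the transition state would be early holds: this is an early transition state.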